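The forecaster could see the structures, the bonds that change, the level, the medium and the question, and it could see no number from the calculation. The reaction is drawn as `O1[C@@H:6]([CH3:8])[C@H:3]1[CH3:9]>>O([CH:6]=[CH2:8])[CH:3]=[CH2:9].[H][H]`. On the left stands a three-membered ring of the oxygen, C6 and C3, with a methyl group on each ring carbon: C8 on C6 and C9 on C3. On the right stand divinyl ether and dihydrogen. To get across, C6-C3 breaks, C8-H8 breaks, C9-H9 breaks and H8-H9 forms, while C8-C6 rises to a double bond and C3-C9 rises to a double bond. At the transition state the reacting atoms form a ring of six atoms.

From this the forecaster reasoned that one transition state would have to do a great deal. It reasoned that three strong sigma bonds would have to lengthen in one go, with only H8-H9 and the two developing pi bonds to pay for them. The forecaster assumed that the carbon-hydrogen bonds of plain methyl groups would be hard to stretch. It judged that opening the three-membered ring and the oxygen lone pairs should help somewhat, but that neither effect would be large against the cost of breaking two carbon-hydrogen bonds. The forecaster concluded that the step would cost energy overall. A firm figure for the barrier was expected from this balance. The forecaster reasoned that such a step should have its transition state toward the product side, with the carbon-hydrogen bonds already extended and H8-H9 already short. The forecaster expected the two methyl groups to behave alike, so that C8-H8 and C9-H9 would stretch equally, and it guessed one length for both.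

Now for the height of the climb. Barriers are counted from the minimum at the reactant end of the path; unless something else is named they are given in electronic energy, in the gas phase, at ωB97M-V/def2-TZVP//B3LYP-D3(BJ)/def2-SVP. The calculation gives an 82.6 kcal/mol barrier in electronic energy above the minimum at the reactant end of the path at ωB97M-V/def2-TZVP//B3LYP-D3(BJ)/def2-SVP in the gas phase. The blind forecast of 95.0 kcal/mol for the barrier in electronic energy above the minimum at the reactant end of the path at ωB97M-V/def2-TZVP//B3LYP-D3(BJ)/def2-SVP in the gas phase lies 12.4 kcal/mol over the calculated value.

Next come the bonds to hydrogen. The optimised reactant has a C8-H8 distance of 1.10 Å at the reactant end of the path, and the saddle point has a C8-H8 distance of 1.60 Å at the transition state. The forecast of 1.50 Å for C8-H8 is 0.10 Å shorter than the calculated value and counts as a hit. On the other methyl group the reactant has a C9-H9 distance of 1.10 Å at the reactant end of the path, and the saddle point has a C9-H9 distance of 1.60 Å at the transition state. For this second bond, the forecast of 1.50 Å for C9-H9 is 0.10 Å shorter than the calculated value and counts as a hit.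

The ring bond comes with a C6-C3 distance of 1.48 Å at the reactant end of the path and a C6-C3 distance of 1.90 Å at the transition state. The hydrogen pair shows an H8-H9 distance of 0.91 Å and an H8-H9 distance of 0.76 Å at the product end of the path.

Charges are IAO charges and bond orders are Wiberg bond orders in the IAO basis, at B3LYP-D3(BJ)/def2-SVP. The saddle point has C8-H8 with a bond order of 0.32 at the transition state and C9-H9 with a bond order of 0.32. The same structure has C6-C3 with a bond order of 0.38 and H8-H9 with a bond order of 0.58. It also has C8-C6 with a bond order of 1.53 and C3-C9 with a bond order of 1.53. On one side of the molecule the reactant carries H8 with a charge of 0.13 e at the reactant end of the path and C8 with a charge of -0.40 e. The saddle point carries H8 with a charge of 0.02 e at the transition state and C8 with a charge of -0.34 e.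

The path has a single stage, and along the path C9-H9 and C8-H8 change together. C8-H8 has covered 67% of the way to its product bond order at the transition state, and C9-H9 has covered 67% of the way to its product bond order. C6-C3 has covered 61% of the way to its product bond order, and H8-H9 has covered 59% of the way to its product bond order. On average the four forming and breaking bonds stand at 63% of their change in bond order, and the calculation adds a synchronicity of 0.96 at the transition state. As to where the saddle point lies on the path, the blind forecast that the transition state would be late holds: this is a late transition state.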